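`Cl[C:2]([CH:4]=[CH2:7])=[CH2:9].CC/[CH:6]=[CH:3]/C=O`

As drawn, a chlorine atom sits on C2, one of the two inner carbons of the diene `Cl[C:2]([CH:4]=[CH2:7])=[CH2:9]`, and the other inner carbon, C4, carries a hydrogen. The two ends of this diene, C7 and C9, are unsubstituted methylene carbons: C9 is joined directly to the chlorine-bearing carbon, and C7 is joined to C4. The partner, `CC/[CH:6]=[CH:3]/C=O`, is an open-chain aldehyde with one carbon-carbon double bond, C6-C3. The aldehyde group stands directly on C3 and an ethyl group directly on C6, and each of these two alkene carbons also carries one hydrogen. The ethyl and aldehyde groups are drawn trans across that double bond.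

The whole change is `Cl[C:2]([CH:4]=[CH2:7])=[CH2:9].CC/[CH:6]=[CH:3]/C=O>>CC[C@@H:6]1[CH2:7][CH:4]=[C:2](Cl)[CH2:9][C@H:3]1C=O`. The bonds C7-C6 and C9-C3 form, joining the two molecules through both ends of the diene. In the same step C4-C2 rises to a double bond, while C7-C4, C2-C9 and C6-C3 each drop to a single bond. At the transition state the reacting atoms form a ring of six atoms, in an exo arrangement with the diene s-cis.

The product, `CC[C@@H:6]1[CH2:7][CH:4]=[C:2](Cl)[CH2:9][C@H:3]1C=O`, is a cyclohexene, with a ring of six carbons that runs C6, C7, C4, C2, C9, C3 and back to C6. The chlorine stays on C2, now an alkene carbon of the ring. C7 and C9 are now ring methylene groups. The aldehyde group ends up on C3 and the ethyl group on C6, two neighbouring ring carbons that are both drawn as stereocentres. The ring carbon C9 stands between the chlorine-bearing C2 and the aldehyde-bearing C3.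

50 reactions that we have computed ourselves make up a card of this reaction's class: each, as drawn, a Diels-Alder reaction, each with a path that joins its two ends; all of them are computed here along the path that puts the dienophile's carbonyl, cyano or nitro group exo (away from the diene's inner carbons) and places the carbon that bears it 1,3 to the diene's substituted carbon on the new ring, and pair a 2-substituted open-chain diene with an (E)-1,2-disubstituted alkene. Energies are electronic energies at ωB97M-V/def2-TZVP//B3LYP-D3(BJ)/def2-SVP in the gas phase; a barrier counts from the separated molecules. From 16.4 kcal/mol to 24.2 kcal/mol run the middle eight tenths of the card's barriers; the median of all is 19.4 kcal/mol. With each member left out in turn, the median of the others misses its barrier by 2.6 kcal/mol on the mean and comes within two kcal/mol for 54% of them. Made without this reaction, the estimate is 19.3 kcal/mol. The barrier from the calculation itself is 19.4 kcal/mol. This barrier lies inside the span in which eight of ten of the card's barriers lie. The estimate came out 0.1 kcal/mol too low, a miss smaller than the card's mean error of 2.6 kcal/mol. At the saddle point, for C7-C6 eight of ten of the card's reactions have 2.07 Å to 2.18 Å, the card estimates 2.13 Å, and the calculation gives 2.08 Å; for C9-C3 eight of ten of the card's reactions have 2.26 Å to 2.47 Å, the card estimates 2.38 Å, and the calculation gives 2.44 Å. By how far its bonds have changed, this is an early transition state.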